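I start with what is drawn: `COC(=O)[N:5]=[N+:8]=[N-:3].Fc1cc(F)cc([C:1]#[CH:4])c1>>COC(=O)[n:5]1[n:8][n:3][c:1](-c2cc(F)cc(F)c2)[cH:4]1`. N5 carries the ester group. N3 is the free end of the azide, and N8 stands between N3 and N5. On the alkyne, C1 carries the difluorophenyl ring and C4 carries a hydrogen. Two bonds must form, N5-C4 and N3-C1. The ester group and both fluorines stay where they are. The product has a five-membered ring with three nitrogens in a row.

The step drawn here, read from left to right, is a 1,3-dipolar cycloaddition of an azide to an alkyne.

What should it cost? The forecaster reasoned that two strong pi systems must bend toward a ring-like shape. It reasoned that the ester group on N5 and the aryl ring on the alkyne should reduce that cost. And what should the step release? The forecaster expected a strongly exothermic step, since two new sigma bonds and an aromatic ring should be gained for one pi bond of the alkyne and one of the azide.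

Now I go to the height of the barrier. What follows is electronic energy at ωB97M-V/def2-TZVP on geometries from B3LYP-D3(BJ)/def2-SVP in the gas phase, with each barrier counted from the separated molecules, wherever nothing else is named. The saddle point gives a barrier that comes to 21.6 kcal/mol in electronic energy above the separated molecules at ωB97M-V/def2-TZVP//B3LYP-D3(BJ)/def2-SVP in the gas phase. The blind forecast of 22.0 kcal/mol for the barrier in electronic energy above the separated molecules at ωB97M-V/def2-TZVP//B3LYP-D3(BJ)/def2-SVP in the gas phase lies 0.4 kcal/mol over the calculated value and counts as a hit.

Next I ask where the count starts. The second zero gives a barrier that comes to 24.4 kcal/mol in electronic energy above the complex of the two partners at ωB97M-V/def2-TZVP//B3LYP-D3(BJ)/def2-SVP in the gas phase. I check the gap between the two zeros at the level of the geometries as well. Counted from the complex of the two partners the barrier in electronic energy at B3LYP-D3(BJ)/def2-SVP in the gas phase is 4.1 kcal/mol higher than counted from the separated molecules. The depth of the complex is no sharp number here: in a double-zeta basis close partners borrow each other's basis functions, and that lowers both the complex and the transition state by a few kcal/mol against the separated molecules.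

Now I keep the structures fixed and change only the method. One set of structures, the saddle point and the minima on both sides as optimised at B3LYP-D3(BJ)/def2-SVP, gives a barrier in electronic energy above the separated molecules in the gas phase of 14.9 kcal/mol at B3LYP-D3(BJ)/def2-SVP, 21.6 kcal/mol at M06-2X/6-311+G(d,p), 15.0 kcal/mol at PBE0-D3(BJ)/def2-SVP, 21.2 kcal/mol at ωB97X-D/6-311+G(d,p) and 21.6 kcal/mol at ωB97M-V/def2-TZVP. I take the shifts one at a time, each against the geometry's own level. Going from B3LYP-D3(BJ)/def2-SVP to M06-2X/6-311+G(d,p)//B3LYP-D3(BJ)/def2-SVP, in electronic energy in the gas phase, raises the barrier, counted from the separated molecules, by 6.7 kcal/mol. Next, going from B3LYP-D3(BJ)/def2-SVP to ωB97X-D/6-311+G(d,p)//B3LYP-D3(BJ)/def2-SVP, in electronic energy in the gas phase, raises the barrier, counted from the separated molecules, by 6.3 kcal/mol. Finally, going from B3LYP-D3(BJ)/def2-SVP to PBE0-D3(BJ)/def2-SVP//B3LYP-D3(BJ)/def2-SVP, in electronic energy in the gas phase, moves the barrier, counted from the separated molecules, by 0.1 kcal/mol: the two values count as about the same.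

That leaves the end of the path. The step has a reaction energy that comes to -63.9 kcal/mol in electronic energy between the minima at the two ends of the path at ωB97M-V/def2-TZVP//B3LYP-D3(BJ)/def2-SVP in the gas phase. It also has a reaction energy that comes to -64.0 kcal/mol in electronic energy between the minima at the two ends of the path at B3LYP-D3(BJ)/def2-SVP in the gas phase. I finish with a reaction energy that comes to -68.3 kcal/mol in electronic energy between the separate, relaxed molecules of the two sides at ωB97M-V/def2-TZVP//B3LYP-D3(BJ)/def2-SVP in the gas phase. The blind forecast of -62.0 kcal/mol for the reaction energy in electronic energy between the separate, relaxed molecules of the two sides at ωB97M-V/def2-TZVP//B3LYP-D3(BJ)/def2-SVP in the gas phase lies 6.3 kcal/mol over the calculated value.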